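On the azomethine ylide `C/[N+:2]([CH2-:3])=[CH:8]\C`, N2 bears a methyl group, C8 bears a methyl group and a hydrogen, and C3 is a bare methylene end. On the alkyne, drawn for the methylthio member as `CS[C:4]#[C:7]C`, C7 bears a methyl group and C4 bears the group that varies. The reaction as drawn for that member is `C/[N+:2]([CH2-:3])=[CH:8]\C.CS[C:4]#[C:7]C>>CS[C:4]1=[C:7](C)[CH2:3][N:2](C)[C@H:8]1C`. All four members share this plan. Two bonds form, C8-C4 and C3-C7, and the reacting atoms make a ring of five atoms at the transition state. C8-N2 drops to a single bond, and the triple bond C4-C7 appears in the product as a double bond.

Only the group on C4 differs from member to member, and the four fall into two pairs as drawn. The methylthio and methoxy members place a sulfur and an oxygen atom, respectively, directly on C4. The hydroxymethyl and ethyl members place a carbon atom there, and in the hydroxymethyl member an oxygen atom sits on that carbon. C4 is a reacting atom in every member, so each varied group stands directly on the new ring.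

A ranking can be attempted from these drawings alone. The forecaster reasoned that the ylide would react through its high-lying filled orbital and that barriers should fall as the alkyne grew more electron-poor or more polarizable. The forecaster judged that the ethyl member would be the plain reference, with a middling barrier. The forecaster expected that the hydroxymethyl group would slightly lower the empty orbital of the alkyne through its oxygen and that its hydroxyl would reach toward the ylide at the transition state; it judged that this member would have the lowest barrier. The methylthio group was expected to be polarizable, to stabilise negative charge at C4 and, mistakenly, to make C7 the electrophilic end for attack by C3 (as a π donor, the sulfur makes C7 the nucleophilic end), and the forecaster judged that this member would lie below ethyl. The methoxy group should do the opposite of what was supposed for methylthio: it would donate strongly into the alkyne and make C7 the electron-rich end, and the forecaster judged that this member would have the highest barrier.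

For the numbers that follow, here the level is ωB97M-V/def2-TZVP//B3LYP-D3(BJ)/def2-SVP in the gas phase, energies are told in electronic energy and a barrier is measured from the separated molecules, save where something else is named. The blind forecast that the barriers would rise in the order the hydroxymethyl member, the methylthio member, the ethyl member and the methoxy member does not hold: in rising order of the barrier in electronic energy above the separated molecules at ωB97M-V/def2-TZVP//B3LYP-D3(BJ)/def2-SVP in the gas phase: the methylthio member, -3.5 kcal/mol; the hydroxymethyl member, -1.6 kcal/mol, and the methoxy member, -0.6 kcal/mol, about the same; the ethyl member, 1.2 kcal/mol. The span of these barriers comes to a range of 4.7 kcal/mol between the lowest and the highest value of the barrier in electronic energy above the separated molecules at ωB97M-V/def2-TZVP//B3LYP-D3(BJ)/def2-SVP in the gas phase in the series. Beside it stands a range of 4.9 kcal/mol between the lowest and the highest value of the barrier in electronic energy above the separated molecules at B3LYP-D3(BJ)/def2-SVP in the gas phase in the series.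

Which other quantity changes from member to member along with the barrier? The reaction energy is the first to ask about. Each product has the varied group on the ring double bond, at C4. In rising order of the reaction energy in electronic energy between the separate, relaxed molecules of the two sides at ωB97M-V/def2-TZVP//B3LYP-D3(BJ)/def2-SVP in the gas phase: the methoxy member, -98.5 kcal/mol; the methylthio member, -91.9 kcal/mol, and the hydroxymethyl member, -91.6 kcal/mol, about the same; the ethyl member, -89.7 kcal/mol.

The transition state is the next place to look. Bond orders are Wiberg bond orders in the IAO basis, at B3LYP-D3(BJ)/def2-SVP. The transition state is early in all four members. How far have the two forming bonds come in each member? The two forming bonds have made 13% of their change in bond order on average at the transition state of the methylthio member, and the two forming bonds have made 16% of their change in bond order on average at the transition state of the hydroxymethyl member. In the remaining pair, the two forming bonds have made 14% of their change in bond order on average at the transition state of the methoxy member, and the two forming bonds have made 18% of their change in bond order on average at the transition state of the ethyl member. For the balance between the two bonds, at the transition state of the methylthio member, C3-C7 and C8-C4 are about equally far along, and at the transition state of the hydroxymethyl member, C3-C7 and C8-C4 are about equally far along. C3-C7 and C8-C4 are about equally far along at the transition state of the ethyl member.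

A distance between the reacting atoms offers a further comparison. In rising order of the length of C3-C7 at the transition state: the ethyl member, 2.52 Å, and the hydroxymethyl member, 2.53 Å, and the methylthio member, 2.53 Å, about the same; the methoxy member, 2.74 Å. How evenly the two bonds change is the remaining question. In rising order of the synchronicity at the transition state: the methylthio member, 0.85; the methoxy member, 0.92, and the hydroxymethyl member, 0.93, and the ethyl member, 0.97, about the same.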